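`O=[N+]([O-])c1ccc([N:4]=[N+:3]=[N-:8])cc1.C1[CH:6]=[CH:5]1>>O=[N+]([O-])c1ccc([N:4]2[N:3]=[N:8][C@H:5]3C[C@@H:6]23)cc1`

`CC(C)(C)[N:4]=[N+:3]=[N-:8].C1[CH:6]=[CH:5]1>>CC(C)(C)[N:4]1[N:3]=[N:8][C@@H:5]2C[C@H:6]12`

Each of the two reactions drawn here, read from left to right, is a 1,3-dipolar cycloaddition of an azide to an alkene.

Both reactions use the same alkene, cyclopropene: a three-membered carbon ring with a double bond between C5 and C6 and one methylene carbon as its third corner. The other partner in both is an azide, a chain of three nitrogens, N4, N3 and N8, with the formal plus charge on the middle atom N3 and the formal minus charge on the end atom N8.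

The bond changes are the same in the two reactions. Two new bonds form, N4-C6 and N8-C5, tying the two ends of the azide chain to the two alkene carbons. C6-C5 drops to a single bond, and N4-N3 drops to a single bond. No atom leaves: everything in the two partners ends up in the product.

The one thing changed is the group on N4, an atom that gains a new bond, so the group sits directly on a reacting atom. In the 4-nitrophenyl member, N4 carries a benzene ring, with the nitro group further off on the opposite ring carbon. In the tert-butyl member, N4 carries a carbon bearing three methyl groups.

Each product has a new ring of five atoms, N4, N3, N8, C5 and C6, fused along C5-C6 to the three-membered ring, with a double bond drawn between N3 and N8 and the group on N4.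

The kind of energy and the medium stay the same throughout: electronic energy, in the gas phase; the zero of both barriers is the separated molecules; both levels use one set of geometries, optimised at B3LYP-D3(BJ)/def2-SVP; a gap is called only where it is larger than 1.0 kcal/mol.

For the 4-nitrophenyl member the barrier at B3LYP-D3(BJ)/def2-SVP is 8.1 kcal/mol, for the tert-butyl member it is 9.4 kcal/mol: the 4-nitrophenyl member has the lower barrier, by 1.3 kcal/mol.

At ωB97M-V/def2-TZVP the barrier is 13.7 kcal/mol for the 4-nitrophenyl member and 14.6 kcal/mol for the tert-butyl member: 0.9 kcal/mol apart, and so too close to call.

Going from B3LYP-D3(BJ)/def2-SVP to ωB97M-V/def2-TZVP, the barrier of the 4-nitrophenyl member moves by +5.6 kcal/mol, that of the tert-butyl member by +5.2 kcal/mol: the gap (the tert-butyl member's barrier less the 4-nitrophenyl member's) goes from +1.3 kcal/mol to +0.9 kcal/mol and so moves by 0.4 kcal/mol.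

Over 490 counted pairs, made of 505 reactions of this class, a barrier's move has a median size of 6.2 kcal/mol, a gap's move one of 0.4 kcal/mol, and eight of ten gaps move by no more than 0.8 kcal/mol; counted over the 278 pairs whose gap is called at B3LYP-D3(BJ)/def2-SVP: the same order at ωB97M-V/def2-TZVP in 240, the other order in none, too close to call in 38; this pair is among those counted.

For a further pair of this class, take the gap at B3LYP-D3(BJ)/def2-SVP as the estimate of the gap at ωB97M-V/def2-TZVP, usually to within 0.8 kcal/mol; a single barrier is another matter: its median move, 6.2 kcal/mol, is at least twice the gap's, 0.4 kcal/mol; what is counted is what the change of level does to a pair's gap, not the error of either level.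

The gap of this pair moves by 0.4 kcal/mol, which lies within the 0.8 kcal/mol that covers eight cases of ten; the order of the two is called at B3LYP-D3(BJ)/def2-SVP and too close to call at ωB97M-V/def2-TZVP.

How often such an estimate holds was counted on some computed cases of the class; for further cases it may hold less often.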